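The question is how high the barrier of this step stands, and what that figure means when one saddle point can be quoted in several kinds of energy.

In `C[C:6]1=[CH:8][CH:5]=[CH:3]C1.FC(F)[CH:2]=[O:9]>>C[C@@:6]12C[C@@H:3]([CH:5]=[CH:8]1)[C@H:2](C(F)F)[O:9]2`, a methyl group sits on C6 of the five-membered ring and a difluoromethyl group sits on C2, the carbonyl carbon bonded to O9. The step drawn here, read from left to right, is a hetero-Diels-Alder reaction of a diene with a heterodienophile. Two new bonds form, C3-C2 and C6-O9. C5-C8 rises to a double bond, while C3-C5, C8-C6 and C2-O9 each drop to a single bond. The transition state in question is the exo one, and its reacting atoms form a ring of six atoms.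

The forecaster reasoned that a carbonyl dienophile would be a poor partner for a hydrocarbon diene, because its strong, polarized pi bond would demand charge separation at the transition state. The forecaster thought that the two fluorine atoms would make C2 more electrophilic. That help should fall short of making the step facile. The forecaster reasoned that turning a carbon-oxygen pi bond and a carbon-carbon pi bond into two sigma bonds would release energy. It expected less release than in the all-carbon case.

Unless something else is named, an energy here is an electronic energy at ωB97M-V/def2-TZVP on geometries from B3LYP-D3(BJ)/def2-SVP in the gas phase and a barrier is counted from the separated molecules. The answer begins with the bare electronic energy, where the calculation gives an 11.3 kcal/mol barrier at ωB97M-V/def2-TZVP//B3LYP-D3(BJ)/def2-SVP in the gas phase, in electronic energy, above the separated molecules. The blind forecast of 22.0 kcal/mol for the barrier in electronic energy above the separated molecules at ωB97M-V/def2-TZVP//B3LYP-D3(BJ)/def2-SVP in the gas phase was 10.7 kcal/mol too high.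

With zero-point energy the step shows a 13.5 kcal/mol barrier at ωB97M-V/def2-TZVP//B3LYP-D3(BJ)/def2-SVP in the gas phase, in electronic energy with zero-point energy, above the separated molecules. Enthalpy brings a 12.6 kcal/mol barrier at ωB97M-V/def2-TZVP//B3LYP-D3(BJ)/def2-SVP in the gas phase, in enthalpy, above the separated molecules. Free energy then gives a 26.9 kcal/mol barrier at ωB97M-V/def2-TZVP//B3LYP-D3(BJ)/def2-SVP in the gas phase, in free energy (harmonic, 1 atm), above the separated molecules.

The treatment of low modes after Grimme gives each vibration an entropy between that of a harmonic oscillator and that of a free rotor, closer to the rotor the softer the vibration, while zero-point energy and enthalpy stay harmonic. This treatment yields a 27.2 kcal/mol barrier at ωB97M-V/def2-TZVP//B3LYP-D3(BJ)/def2-SVP in the gas phase, in free energy (low modes after Grimme, 1 atm), above the separated molecules. A change of standard state gives a 25.0 kcal/mol barrier at ωB97M-V/def2-TZVP//B3LYP-D3(BJ)/def2-SVP in the gas phase, in free energy (harmonic, 1 M), above the separated molecules and, with the low modes so treated, a 25.3 kcal/mol barrier at ωB97M-V/def2-TZVP//B3LYP-D3(BJ)/def2-SVP in the gas phase, in free energy (low modes after Grimme, 1 M), above the separated molecules.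

The step leads to the bicyclic product. The path ends with a reaction energy of -15.5 kcal/mol at ωB97M-V/def2-TZVP//B3LYP-D3(BJ)/def2-SVP in the gas phase, in electronic energy, between the minima at the two ends of the path. The geometry method gives a reaction energy of -10.6 kcal/mol at B3LYP-D3(BJ)/def2-SVP in the gas phase, in electronic energy, between the minima at the two ends of the path. The third figure is a reaction energy of -20.8 kcal/mol at ωB97M-V/def2-TZVP//B3LYP-D3(BJ)/def2-SVP in the gas phase, in electronic energy, between the separate, relaxed molecules of the two sides. As for the energy of reaction, the blind forecast of -15.0 kcal/mol for the reaction energy in electronic energy between the separate, relaxed molecules of the two sides at ωB97M-V/def2-TZVP//B3LYP-D3(BJ)/def2-SVP in the gas phase was 5.8 kcal/mol too high.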